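Note to self, start from the drawing: `CC[N+:4](=[CH2:3])[O-:5].Cl[C:7]#[CH:6]>>CC[N:4]1[CH2:3][C:7](Cl)=[CH:6][O:5]1`. N4 carries an ethyl group and the formal positive charge, and O5 next to it carries the formal negative charge. C3 is a bare methylene end, double-bonded to N4. On the other partner C7 carries the chlorine and C6 its one hydrogen, and a triple bond joins them. The new bonds are C3-C7 and O5-C6. C3-N4 drops to a single bond and C7-C6 drops to a double bond. The product ring has five atoms.

As drawn, from left to right, this step is a 1,3-dipolar cycloaddition of a nitrone to an alkyne.

From these structures alone, how high should the climb be? The forecaster reasoned that the two alkyne carbons would have to bend on the way to the saddle point, and that this should raise the barrier. A tight geometry with two bonds forming should add to the height. The small nitrone with its bare C3 should still keep the step accessible. The forecaster reasoned that trading a triple bond and a charge-separated carbon-nitrogen double bond for two new single bonds and a neutral ring should release energy. The forecaster argued that an alkyne should release more than a matching alkene because its second pi bond would be the weaker one.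

Time for energies: what follows is electronic energy at ωB97M-V/def2-TZVP on geometries from B3LYP-D3(BJ)/def2-SVP in the gas phase, with each barrier counted from the separated molecules, wherever nothing else is named. The calculation gives a 13.6 kcal/mol barrier in electronic energy above the separated molecules at ωB97M-V/def2-TZVP//B3LYP-D3(BJ)/def2-SVP in the gas phase. The blind forecast of 15.0 kcal/mol for the barrier in electronic energy above the separated molecules at ωB97M-V/def2-TZVP//B3LYP-D3(BJ)/def2-SVP in the gas phase proved 1.4 kcal/mol too high, which counts as a hit.

From where is that barrier counted? So far the count starts from the two partners far apart. A second starting point is the minimum at the reactant end of the path. There the path has a 19.5 kcal/mol barrier in electronic energy above the complex of the two partners at ωB97M-V/def2-TZVP//B3LYP-D3(BJ)/def2-SVP in the gas phase. Counted from the complex of the two partners the barrier in electronic energy at B3LYP-D3(BJ)/def2-SVP in the gas phase is 7.8 kcal/mol higher than counted from the separated molecules. Keep basis-set superposition in mind: with a double-zeta basis, partners that sit close use each other's basis functions, so the complex and the saddle point both come out a few kcal/mol too low relative to the separated molecules.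

Next question: what happens when only the method changes? Keeping the structures of the saddle point and of the minima on both sides as B3LYP-D3(BJ)/def2-SVP gave them, the barrier in electronic energy above the separated molecules in the gas phase is 8.5 kcal/mol at B3LYP-D3(BJ)/def2-SVP, 7.0 kcal/mol at B3LYP-D3(BJ)/6-31G(d), 9.6 kcal/mol at M06-2X/6-31G(d), 13.2 kcal/mol at ωB97X-D/6-311+G(d,p) and 13.6 kcal/mol at ωB97M-V/def2-TZVP. Taken one at a time, from B3LYP-D3(BJ)/def2-SVP to B3LYP-D3(BJ)/6-31G(d)//B3LYP-D3(BJ)/def2-SVP the barrier, counted from the separated molecules, falls by 1.5 kcal/mol; both barriers are in electronic energy in the gas phase. Next in that comparison, from B3LYP-D3(BJ)/def2-SVP to M06-2X/6-31G(d)//B3LYP-D3(BJ)/def2-SVP the barrier, counted from the separated molecules, rises by 1.1 kcal/mol; both barriers are in electronic energy in the gas phase. The third comparison: from B3LYP-D3(BJ)/def2-SVP to ωB97X-D/6-311+G(d,p)//B3LYP-D3(BJ)/def2-SVP the barrier, counted from the separated molecules, rises by 4.7 kcal/mol; both barriers are in electronic energy in the gas phase.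

Continuum solvent comes last. At B3LYP-D3(BJ)/def2-SVP, in electronic energy, a conductor-like polarizable continuum model of acetonitrile in place of the gas phase raises the barrier, counted from the separated molecules, by 2.7 kcal/mol. Next, at B3LYP-D3(BJ)/def2-SVP, in electronic energy, the SMD (solvation model based on density) continuum model of acetonitrile in place of the gas phase moves the barrier, counted from the separated molecules, by 0.8 kcal/mol: the two values count as about the same. For the second solvent, at B3LYP-D3(BJ)/def2-SVP, in electronic energy, a conductor-like polarizable continuum model of toluene in place of the gas phase raises the barrier, counted from the separated molecules, by 1.5 kcal/mol. With its other model, at B3LYP-D3(BJ)/def2-SVP, in electronic energy, the SMD (solvation model based on density) continuum model of toluene in place of the gas phase moves the barrier, counted from the separated molecules, by 0.2 kcal/mol: the two values count as about the same.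

Now to where the step leads. The path ends with a reaction energy of -47.9 kcal/mol in electronic energy between the minima at the two ends of the path at ωB97M-V/def2-TZVP//B3LYP-D3(BJ)/def2-SVP in the gas phase. Another level gives a reaction energy of -45.7 kcal/mol in electronic energy between the minima at the two ends of the path at B3LYP-D3(BJ)/def2-SVP in the gas phase. The step also has a reaction energy of -54.8 kcal/mol in electronic energy between the separate, relaxed molecules of the two sides at ωB97M-V/def2-TZVP//B3LYP-D3(BJ)/def2-SVP in the gas phase. The blind forecast of -45.0 kcal/mol for the reaction energy in electronic energy between the separate, relaxed molecules of the two sides at ωB97M-V/def2-TZVP//B3LYP-D3(BJ)/def2-SVP in the gas phase proved 9.8 kcal/mol too high.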